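Notes to self on the four-centre addition of `[CH2:2]=[C:9](N)O` to `[CH2:8]=O`, giving `NC(O)CC=O`.

Start with what is drawn. C9 carries an amino group and a hydroxyl group and is double-bonded to C2, a terminal methylene. C8 is the carbonyl carbon of the second molecule, and H8 is one of the hydrogens on it. In the product C2 is joined to C8, the former H8 sits on C9, and C8 keeps its carbonyl oxygen as an aldehyde. So C2-C8 forms, C9-H8 forms, C8-H8 breaks, and C9-C2 drops to a single bond. The four reacting atoms C9, C2, C8 and H8 close a ring of four atoms in the transition state.

What would one expect from that alone? The forecaster reasoned that a hydrogen handed over inside a four-membered ring should be costly, so the barrier should be high. The forecaster argued that the two heteroatom groups on C9 would make C2 a good nucleophile and would let C9 bear positive charge. It reasoned that the carbon-carbon bond would therefore start first, and that H8 would become hydridic enough to move only once that charge had built up. From this the forecaster inferred two distinguishable stages of motion through one transition state. The forecaster judged that trading a pi bond for a sigma bond should release a moderate amount of energy, so the transition state was expected to be central.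

Conventions for everything below: unless something else is named, an energy here is an electronic energy at B3LYP-D3(BJ)/def2-SVP in the gas phase, and a barrier is counted from the complex of the two partners; bond orders are Wiberg bond orders in the IAO basis.

Now walk the path. Near the reactant end, the thing to check is where H8 stands relative to its old and new carbon, and how close C2 is to C8: 2% into the stretch of the path in which the bonds change, the electronic energy at B3LYP-D3(BJ)/def2-SVP in the gas phase stands at 10.9 kcal/mol above the complex of the two partners; C9-H8 is 2.42 Å long (bond order 0.00), C2-C8 is 2.31 Å long (0.17), C8-H8 is 1.12 Å long (0.90).

Next question: how high does the climb go? At the top the calculation gives a barrier of 38.1 kcal/mol in electronic energy above the complex of the two partners at B3LYP-D3(BJ)/def2-SVP in the gas phase. On the same geometries, the second level gives a barrier of 42.3 kcal/mol in electronic energy above the complex of the two partners at ωB97M-V/def2-TZVP//B3LYP-D3(BJ)/def2-SVP in the gas phase. On the height: the blind forecast of 52.0 kcal/mol for the barrier in electronic energy above the complex of the two partners at B3LYP-D3(BJ)/def2-SVP in the gas phase came out 13.9 kcal/mol too high.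

Where on the path is that top? The calculation says that the transition state comes at 67% of the stretch of the path in which the bonds change. On the position: the blind forecast that the transition state would be central holds: judged by how far the bond changes have come, the transition state is central.

Which bond moves when? For the carbon-carbon bond, C2-C8 reaches half of its change at 38% of the stretch of the path in which the bonds change. For the two bonds to the hydrogen, C8-H8 reaches half of its change at 74% of that stretch, and C9-H8 reaches half of its change at 77% of that stretch. On the sequence: the blind forecast that C2-C8 would change before C9-H8 along the path holds: along the path C9-H8 lags behind C2-C8. The calculation also finds that along the path C8-H8 and C9-H8 change together. On the number of stages: the blind forecast that the path would run in two stages does not hold: the path has a single stage.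

Finally the product end, where the same three bonds are worth reading again, with an eye on which carbon now holds H8: 98% into the stretch of the path in which the bonds change, the electronic energy at B3LYP-D3(BJ)/def2-SVP in the gas phase stands at 3.5 kcal/mol above the complex of the two partners; C9-H8 is 1.13 Å long (bond order 0.86), C2-C8 is 1.54 Å long (0.96), C8-H8 is 1.86 Å long (0.05).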